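`O=[C:8]1[CH2:5][C:2](c2cc(F)cc(F)c2)=[C:6](Cl)[CH2:7][O:9]1>>O=[C:8]=[O:9].Fc1cc(F)cc([C:2](=[CH2:5])[C:6](Cl)=[CH2:7])c1`

`CO[C:2]1=[C:6](Cl)[CH2:7][O:9][C:8](=O)[CH2:5]1>>CO[C:2]([C:6](Cl)=[CH2:7])=[CH2:5].O=[C:8]=[O:9]`

Taken from left to right as drawn, the one reaction is a retro-hetero-Diels-Alder loss of carbon dioxide from a 3,6-dihydro-2-pyranone to a diene and so is the other.

Single change between the structures: the 3,5-difluorophenyl member has a 3,5-difluorophenyl group on C2, and the methoxy member has a methoxy group there. Left-hand side of each reaction: one molecule, a six-membered ring with one oxygen atom in the ring and a carbonyl group on the ring. Right-hand side of each: two molecules, carbon dioxide and an open-chain diene. Labels, for both members alike: C8 is the carbonyl carbon, bonded to C5 and O9. C2 and C6 share the ring double bond, C6 carries the chlorine, and C7 links C6 to O9. Two bonds break: C5-C8 and C7-O9. O9-C8 rises to a double bond, and C8 with O9 and the carbonyl oxygen is the carbon dioxide. C5-C2 rises to a double bond, C6-C7 rises to a double bond, and C2-C6 drops to a single bond. The diene is the chain of C5, C2, C6 and C7. The changed group sits directly on C2 on both sides, and C2 is an atom whose bonds change. On the right-hand side C2 is an inner carbon of the diene, between the methylene carbon C5 and C6. The phenyl ring is bonded to C2 through a ring carbon, with its fluorine atoms further off. The methoxy group is bonded to C2 through its oxygen, with its methyl carbon further off.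

Only the level changes; the reaction energies stay electronic and in the gas phase; the same structures, those optimised at B3LYP-D3(BJ)/def2-SVP, are used at both levels; which member has the lower, that is the more negative, reaction energy is said only for differences above 1.0 kcal/mol; right-hand side less left-hand side, taken between the separate, relaxed molecules of the two sides: that is either member's reaction energy.

At M06-2X/def2-TZVP, 1.0 kcal/mol is computed as the reaction energy of the 3,5-difluorophenyl member, -3.2 kcal/mol as that of the methoxy member; the difference comes to 4.2 kcal/mol, and the lower value belongs to the methoxy member.

The 3,5-difluorophenyl member has a reaction energy of 1.0 kcal/mol at ωB97M-V/def2-TZVP, the methoxy member one of -3.0 kcal/mol; the methoxy member's reaction energy is the lower of the two, by 4.0 kcal/mol.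

The difference, the methoxy member's reaction energy less the 3,5-difluorophenyl member's, is what a formal exchange would cost or give: the methoxy member's reaction forwards together with the 3,5-difluorophenyl member's backwards.

The 3,5-difluorophenyl member's reaction energy shifts by 0.0 kcal/mol between M06-2X/def2-TZVP and ωB97M-V/def2-TZVP; the methoxy member's shifts by +0.2 kcal/mol; the difference between the two changes by 0.2 kcal/mol, from -4.2 kcal/mol to -4.0 kcal/mol.

The count for this class covers 387 pairs built from 306 reactions: a pair's difference changes by a median of 0.3 kcal/mol, against 0.3 kcal/mol for a reaction energy alone, both as sizes; in eight pairs out of ten the change is 0.6 kcal/mol or less; of 272 pairs with a lower member at M06-2X/def2-TZVP, that member is still the lower at ωB97M-V/def2-TZVP in 255, the other one in none, and the call is too close in 17; that count includes this pair.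

Given a further pair from this class, the difference at M06-2X/def2-TZVP serves as the estimate at ωB97M-V/def2-TZVP, to within 0.6 kcal/mol eight times out of ten; the ranking is kept in 255 of 272 ranked pairs; in this class one reaction energy alone shifts no more than a difference changes: 0.3 kcal/mol against 0.3 kcal/mol in the median; the accuracy of either level is not what these counts test.

This pair: a change of 0.2 kcal/mol in the difference, within the 0.6 kcal/mol that covers eight pairs in ten; and the methoxy member keeps the lower reaction energy from M06-2X/def2-TZVP to ωB97M-V/def2-TZVP.

How often such an estimate holds was counted on some computed cases of the class; for further cases it may hold less often.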